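`C[C:3]1=[CH:4][CH:6]=[CH:1]C1.O=C[C:5](F)=[CH2:8]`

A methyl group on C3, and a fluorine atom and a formyl group on C5, sit at the reacting atoms of `C[C:3]1=[CH:4][CH:6]=[CH:1]C1.O=C[C:5](F)=[CH2:8]>>C[C@@:3]12C[C@@H:1]([CH:6]=[CH:4]1)[CH2:8][C@:5]2(F)C=O`. The step drawn here, read from left to right, is a Diels-Alder reaction. The left side holds two molecules. One is the diene, a methylcyclopentadiene: a five-membered carbon ring with the double bonds C3-C4 and C6-C1, in which an unlabelled methylene carbon joins the two diene ends, C3 and C1. The other is the dienophile, a fluorinated unsaturated aldehyde with the double bond C5-C8, whose end C8 is a methylene carbon. The right side holds one molecule, a bicyclic aldehyde with the norbornene skeleton. Two bonds are new there: C3-C5 forms between the methyl-bearing diene end and the carbon with fluorine and formyl, and C1-C8 forms between the unsubstituted diene end and the methylene end of the dienophile. C3-C4 drops to a single bond, C6-C1 drops to a single bond and C5-C8 drops to a single bond, while C4-C6 rises to a double bond. The new six-membered ring runs through C3, C4, C6, C1, C8 and C5, and the unlabelled methylene carbon bridges C3 and C1 across it. In the product, C3 and C5 carry no hydrogen. The product is drawn as one stereoisomer, with stereocentres at C3, C1 and C5. For both reaction energies the reactant side's energy is taken off the product side's: a difference between the separate, relaxed molecules of the two sides; throughout this class two molecules become one; geometries, harmonic frequencies and energies are all computed at B3LYP-D3(BJ)/def2-SVP in the gas phase. This step has an electronic reaction energy of -28.6 kcal/mol; with zero-point energy it stands at -23.9 kcal/mol: a correction of +4.7 kcal/mol. Every vibration keeps some energy even at absolute zero, its zero-point energy; one molecule made from two has more vibrations than the two had together. Leaving the class aside and counting all 22,029 computed steps in which two molecules become one, none larger than 28 non-hydrogen atoms, around a median of +4.5 kcal/mol, four in five of the corrections lie from +3.4 kcal/mol to +5.6 kcal/mol; without a class to go by, the estimate is the electronic reaction energy plus 4.5 kcal/mol, give or take 1.1 kcal/mol. That count is mostly of cycloadditions, though, and a whole class of any kind can lie outside its margin. Narrowed to this class (4,083 counted steps) the median correction is +5.1 kcal/mol and four in five fall between +3.6 kcal/mol and +5.6 kcal/mol; this step's own correction lies inside that range. The class's rule gives a further step's reaction energy with zero-point energy as its electronic reaction energy plus 5.1 kcal/mol, give or take 1.5 kcal/mol, as far as that range reaches from the median; such a margin covers the correction alone and says nothing of how accurate either reaction energy is. Here the rule by the count of molecules yields -24.1 kcal/mol and the calculation -23.9 kcal/mol: a gap of 0.2 kcal/mol, inside that rule's margin of 1.1 kcal/mol. By the class's rule the estimate is -28.6 kcal/mol plus 5.1 kcal/mol, or -23.5 kcal/mol: a gap of 0.4 kcal/mol to the computed -23.9 kcal/mol, inside that rule's margin of 1.5 kcal/mol; on this step the rule by the count of molecules is the closer of the two.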